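Look first at what sits on each reacting atom. The azide is `Fc1c(F)c(F)c([N:6]=[N+:7]=[N-:1])c(F)c1F`: a chain of three nitrogens, with N6 carrying a pentafluorophenyl ring, N7 in the middle and N1 bare at the end. The alkene partner is `O=C1C[C:9](=[CH2:5])C(=O)O1`. Here C5 is a plain methylene end with two hydrogens on it. C9 is a member of a five-membered anhydride ring, and it is bonded to a ring carbonyl carbon on one side and a ring methylene on the other.

A chemist drawing the product has two ways to line these partners up. Each way makes two new bonds and closes a new five-membered ring from N6, N7, N1, C5 and C9, and in each the alkene bond between C5 and C9 drops to a single bond, as does the double bond between N6 and N7. The path named substituted carbon at substituted nitrogen is drawn as `Fc1c(F)c(F)c([N:6]=[N+:7]=[N-:1])c(F)c1F.O=C1C[C:9](=[CH2:5])C(=O)O1>>O=C1C[C@@:9]2(C(=O)O1)[N:6](c1c(F)c(F)c(F)c(F)c1F)[N:7]=[N:1][CH2:5]2`. On it, N6-C9 forms, N1-C5 forms, and the product is `O=C1C[C@@]2(CN=NN2c2c(F)c(F)c(F)c(F)c2F)C(=O)O1`. The path named substituted carbon at terminal nitrogen is drawn as `Fc1c(F)c(F)c([N:6]=[N+:7]=[N-:1])c(F)c1F.O=C1C[C:9](=[CH2:5])C(=O)O1>>O=C1C[C@:9]2(C(=O)O1)[N:1]=[N:7][N:6](c1c(F)c(F)c(F)c(F)c1F)[CH2:5]2`. On it, N6-C5 forms, N1-C9 forms, and the product is `O=C1C[C@:9]2([CH2:5][N:6](c3c(F)c(F)c(F)c(F)c3F)[N:7]=[N:1]2)C(=O)O1`. The difference on paper is where the nitrogen with the aryl ring lands: on the ring carbon C9 or on the former methylene C5.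

The forecaster saw only the structures and worked from the pull of the anhydride carbonyl. The forecaster reasoned that this carbonyl would polarise the alkene and make C5 the electrophilic end. The forecaster mistook N1 for the nucleophilic end, which in an azide is the substituted nitrogen, here N6. As part of that mistake, it argued that the pentafluorophenyl ring would leave N6 the poorer nucleophile. On that mistaken premise, the forecaster judged that the pairing of N1 with C5 would suit both partners. It reasoned from the same premise that the other pairing would work against the polarisation of both. The forecaster expected that the substituted carbon at substituted nitrogen path would have the lower barrier, and it guessed a size for the gap too.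

For the energies from here on, unless the sentence names something else, read every energy as electronic energy at ωB97M-V/def2-TZVP on geometries from B3LYP-D3(BJ)/def2-SVP in the gas phase and every barrier as measured from the separated molecules. The blind forecast that the substituted carbon at substituted nitrogen path would have the lower barrier holds: the barrier in electronic energy above the separated molecules at ωB97M-V/def2-TZVP//B3LYP-D3(BJ)/def2-SVP in the gas phase on the substituted carbon at terminal nitrogen path, 15.5 kcal/mol, is higher than that on the substituted carbon at substituted nitrogen path, 14.4 kcal/mol. On the size of the gap, the blind forecast of 3.0 kcal/mol for the gap by which the substituted carbon at substituted nitrogen path would lie below the other, both barriers taken in electronic energy above the separated molecules at ωB97M-V/def2-TZVP//B3LYP-D3(BJ)/def2-SVP in the gas phase, came out 1.9 kcal/mol too large, which counts as a hit.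

Now the two paths side by side. The barrier in electronic energy above the separated molecules at ωB97M-V/def2-TZVP//B3LYP-D3(BJ)/def2-SVP in the gas phase of the substituted carbon at substituted nitrogen path lies 1.1 kcal/mol below that of the substituted carbon at terminal nitrogen path. The substituted carbon at substituted nitrogen path is favoured over the substituted carbon at terminal nitrogen path, of the paths computed. Beside these stand the energies of the geometry calculation itself, where the barrier in electronic energy above the separated molecules at B3LYP-D3(BJ)/def2-SVP in the gas phase on the substituted carbon at terminal nitrogen path, 9.5 kcal/mol, is higher than that on the substituted carbon at substituted nitrogen path, 7.4 kcal/mol. As for the two products, the reaction energy in electronic energy between the separate, relaxed molecules of the two sides at ωB97M-V/def2-TZVP//B3LYP-D3(BJ)/def2-SVP in the gas phase on the substituted carbon at terminal nitrogen path, -26.5 kcal/mol, and that on the substituted carbon at substituted nitrogen path, -26.0 kcal/mol, are about the same.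

That leaves the transition states, and what tells them apart. For the bonds and atoms there, the bond orders are of Wiberg's kind, in the IAO basis and the charges are IAO charges, at B3LYP-D3(BJ)/def2-SVP. At each of the two saddle points the reacting atoms form a ring of five atoms. The transition state is early in both paths.

Take the new bonds next. N1-C5 at the transition state of the substituted carbon at substituted nitrogen path, 1.94 Å, is shorter than N6-C9, 2.23 Å. At the transition state of the substituted carbon at substituted nitrogen path, N6-C9 is less advanced than N1-C5. The other path joins the same two carbons to the opposite nitrogens. N6-C5 at the transition state of the substituted carbon at terminal nitrogen path, 2.04 Å, is shorter than N1-C9, 2.22 Å.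

Then the two alkene carbons, one path at a time. The optimised structure on the first path named above has -0.04 e on C9 at the transition state of the substituted carbon at substituted nitrogen path and -0.24 e on C5. Its rival has -0.20 e on C5 at the transition state of the substituted carbon at terminal nitrogen path and -0.09 e on C9.

The azide nitrogens come last. At the bare end of the chain, the charge on N1 at the transition state of the substituted carbon at terminal nitrogen path, -0.12 e, and that at the transition state of the substituted carbon at substituted nitrogen path, -0.11 e, are about the same. At the nitrogen that carries the aryl ring, the charge on N6 at the transition state of the substituted carbon at substituted nitrogen path, -0.19 e, is more negative than that at the transition state of the substituted carbon at terminal nitrogen path, -0.15 e.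

Does the charge on N6 at the transition state go along with the barrier here?

In this pair the lower barrier in electronic energy above the separated molecules at ωB97M-V/def2-TZVP//B3LYP-D3(BJ)/def2-SVP in the gas phase goes with the more negative charge on N6 at the transition state.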